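Take the step as drawn: `CO[C:5]1=[CH:1][C@H:10]2[C:2](=O)[O:7][C@@H:4]1[C:9](C)=[C:11]2C(F)(F)F>>CO[c:5]1[cH:1][cH:10][c:11](C(F)(F)F)[c:9](C)[cH:4]1.O=[C:2]=[O:7]`. As drawn, from left to right, this step is a retro-Diels-Alder loss of carbon dioxide from the bicyclic adduct of a 2-pyrone and an alkyne. Start at the two bridgehead carbons, C10 and C4, and ask what sits on them and next to them. C10 carries one hydrogen, and its neighbours are the carbonyl carbon C2, the ring carbon C1 and C11, which bears the trifluoromethyl group. C4 also carries one hydrogen, and its neighbours are the ring oxygen O7, then C5, which bears the methoxy group, and C9, which bears the methyl group. What links the two bridgeheads? Three bridges of two atoms each: C1 and C5 joined by a double bond, C11 and C9 joined by a double bond, and the lactone unit of C2 and O7, where C2 also holds its carbonyl oxygen. Each ring of the bicyclic skeleton has six members as drawn. Which bonds break? Two of them: C10-C2 and C4-O7. The bridge of C2 and O7 leaves as carbon dioxide, and O7-C2 rises to a double bond. The six carbons left behind make up a new benzene ring. The drawn single bonds C10-C1, C10-C11, C5-C4 and C4-C9 and the drawn double bonds C1-C5 and C11-C9 are all ring bonds of it. On geometries from B3LYP-D3(BJ)/def2-SVP throughout: electronic energies in the gas phase, with barriers from the reactant at its lowest located minimum. From M06-2X/def2-TZVP to ωB97M-V/def2-TZVP this step's barrier goes from 24.8 kcal/mol to 24.5 kcal/mol: by -0.3 kcal/mol. Eight of ten of the 357 steps of its class computed alike show a move between -0.7 kcal/mol and -0.1 kcal/mol, with a median of -0.4 kcal/mol: this step lies inside that span. An estimate for a next step of the class computed alike: its barrier at M06-2X/def2-TZVP and the class's median on top, 0.3 kcal/mol either way, for the barrier at ωB97M-V/def2-TZVP; eight of ten or more of the counted steps bear that out. On this step itself the barrier at M06-2X/def2-TZVP lies 0.3 kcal/mol from the one at ωB97M-V/def2-TZVP; the median added brings it to 24.4 kcal/mol, 0.1 kcal/mol away: within the allowance. This step is one of the 357 steps counted.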